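Question: how high is the barrier of the ring closure between `O=[C:6]=[CH:5]Cl` and `C[C:1]1=[CH:7]C1`, and what does each level of theory make of it?

Two bonds have to be made: C5-C7 forms and C6-C1 forms. In the same step C5-C6 drops to a single bond, and C1-C7 drops to a single bond as well. With labels the step is `O=[C:6]=[CH:5]Cl.C[C:1]1=[CH:7]C1>>C[C@:1]12C[C@H:7]1[C@H:5](Cl)[C:6]2=O`. C5 carries the chlorine and C6 the carbonyl oxygen; C1 carries the methyl group and C7 a hydrogen. C1 and C7 already share a three-membered ring, so the product `C[C@:1]12C[C@H:7]1[C@H:5](Cl)[C:6]2=O` has a four-membered ring joined to that three-membered ring along C1-C7.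

The saddle point and the minima on both sides were optimised at B3LYP-D3(BJ)/def2-SVP; every other level is a single point on those structures. What is open? How high is the barrier at the geometry's own level? What do the other three levels give for it? Which way, and by how much, does each one shift it?

The convention comes before any energy: unless something else is named, an energy here is an electronic energy at B3LYP-D3(BJ)/def2-SVP in the gas phase, and a barrier is counted from the separated molecules. At the geometry's own level the calculation finds a barrier of 8.7 kcal/mol in electronic energy above the separated molecules at B3LYP-D3(BJ)/def2-SVP in the gas phase. Next in the order of names stands a barrier of 5.8 kcal/mol in electronic energy above the separated molecules at PBE0-D3(BJ)/def2-SVP//B3LYP-D3(BJ)/def2-SVP in the gas phase. With the other basis set under the same name there is a barrier of 8.7 kcal/mol in electronic energy above the separated molecules at PBE0-D3(BJ)/def2-TZVP//B3LYP-D3(BJ)/def2-SVP in the gas phase. The fourth level yields a barrier of 14.3 kcal/mol in electronic energy above the separated molecules at ωB97X-D/6-311+G(d,p)//B3LYP-D3(BJ)/def2-SVP in the gas phase.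

The reaction energies are taken in the same sequence. The optimisation level has a reaction energy in electronic energy between the separate, relaxed molecules of the two sides at B3LYP-D3(BJ)/def2-SVP in the gas phase that comes to -58.4 kcal/mol. Then comes a reaction energy in electronic energy between the separate, relaxed molecules of the two sides at PBE0-D3(BJ)/def2-SVP//B3LYP-D3(BJ)/def2-SVP in the gas phase that comes to -67.5 kcal/mol. The third entry is a reaction energy in electronic energy between the separate, relaxed molecules of the two sides at PBE0-D3(BJ)/def2-TZVP//B3LYP-D3(BJ)/def2-SVP in the gas phase that comes to -62.9 kcal/mol. The fourth is a reaction energy in electronic energy between the separate, relaxed molecules of the two sides at ωB97X-D/6-311+G(d,p)//B3LYP-D3(BJ)/def2-SVP in the gas phase that comes to -61.8 kcal/mol.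

Now the shifts against the geometry's own level. In electronic energy in the gas phase, the change from B3LYP-D3(BJ)/def2-SVP to PBE0-D3(BJ)/def2-SVP//B3LYP-D3(BJ)/def2-SVP lowers the barrier, counted from the separated molecules, by 2.9 kcal/mol. In electronic energy in the gas phase, the change from B3LYP-D3(BJ)/def2-SVP to PBE0-D3(BJ)/def2-TZVP//B3LYP-D3(BJ)/def2-SVP moves the barrier, counted from the separated molecules, by 0.1 kcal/mol, which counts as about the same. In electronic energy in the gas phase, the change from B3LYP-D3(BJ)/def2-SVP to ωB97X-D/6-311+G(d,p)//B3LYP-D3(BJ)/def2-SVP raises the barrier, counted from the separated molecules, by 5.6 kcal/mol.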